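Which bonds have to be made and broken in `CC(=O)O[C:9](/[CH:2]=[N:7]/C)=[N+:8]=[N-:4]>>CC(=O)O[c:9]1[cH:2][n:7](C)[n:4][n:8]1`, and how high is the barrier of this step?

The bond to be made is N7-N4; nothing has to break outright, and the other changes are changes of bond order. As drawn, from left to right, this step is a ring closure of an alpha-diazoimine to a 1,2,3-triazole.

Start with the reactant, `C/[N:7]=[CH:2]/[C:9](=[N+:8]=[N-:4])OC(C)=O`. C9 is the diazo carbon: it bears the acetoxy group through oxygen and is double-bonded to N8, and N8 is double-bonded to the terminal N4, with the positive formal charge on N8 and the negative one on N4. C9 is also joined to C2, a carbon bearing one hydrogen, and C2 is double-bonded to N7, the imine nitrogen, which bears a methyl group. N7 and N4 stand at the two ends of the chain N7, C2, C9, N8, N4, so a bond between them closes a ring of five atoms.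

That ring is what is new in the product, `CC(=O)O[c:9]1[cH:2][n:7](C)[n:4][n:8]1`, which carries the methyl group on N7 and the acetoxy group on C9. Written with localised bonds, C2-C9 rises to a double bond, and N7-C2 and C9-N8 each drop to a single bond.

Gas phase, electronic energies, barriers from the reactant at its lowest located minimum; the geometries come from B3LYP-D3(BJ)/def2-SVP. The barrier of this step: 10.9 kcal/mol at M06-2X/def2-TZVP; 8.8 kcal/mol at ωB97M-V/def2-TZVP; the move, -2.1 kcal/mol. Eight of ten of the 80 steps of its class computed alike show a move between -3.0 kcal/mol and -1.9 kcal/mol, with a median of -2.4 kcal/mol: this step lies inside that span. In eight of ten or more of these steps the class's median, added to the barrier at M06-2X/def2-TZVP, gave the barrier at ωB97M-V/def2-TZVP to within 0.6 kcal/mol: on a next step of the class computed alike allow for that much. Left as it stands, this step's 10.9 kcal/mol at M06-2X/def2-TZVP lies 2.1 kcal/mol from its barrier at ωB97M-V/def2-TZVP; adding the median gives 8.5 kcal/mol and leaves 0.3 kcal/mol: within the allowance. This step belongs to the 80 steps counted.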